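`[H]/N=[C:8](\[N:3]=[CH:1]/C)[O:6]C`

Two bonds have to be dealt with before anything is said about energy: C1-O6 forms and C8-O6 breaks. The methoxy oxygen O6 leaves the carbon C8 and ends on the carbon C1, with N3 standing between these two carbons throughout. In the reactant `[H]/N=[C:8](\[N:3]=[CH:1]/C)[O:6]C` the bond C1-N3 is drawn double; in the product `C[O:6][CH:1](C)[N:3]=[C:8]=N` C1-N3 drops to a single bond, while C8-N3 rises to a double bond. At the saddle point the reacting atoms C1, N3, C8 and O6 form a ring of four atoms.

What has to be known before a barrier can be quoted? From where it is counted, in which kind of energy, and with which method the structures were found. On that point, barriers are counted from the minimum at the reactant end of the path; unless something else is named they are given in electronic energy, in the gas phase, at B3LYP-D3(BJ)/def2-SVP. The saddle point and the minima on both sides were optimised there, and every other level named below is a single point on those structures.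

How high is the climb for moving O6 across, and what does each of the other levels make of it? For the shift of the methoxy group, keeping the structures of the saddle point and of the minima on both sides as B3LYP-D3(BJ)/def2-SVP gave them, the barrier in electronic energy above the minimum at the reactant end of the path in the gas phase is 51.2 kcal/mol at B3LYP-D3(BJ)/def2-SVP, 51.5 kcal/mol at B3LYP/def2-SVP, 53.4 kcal/mol at M06-2X/def2-TZVP and 51.4 kcal/mol at ωB97M-V/def2-TZVP.

Where does the path end relative to its start? Here the geometry's own level finds a reaction energy of 6.3 kcal/mol in electronic energy between the minima at the two ends of the path at B3LYP-D3(BJ)/def2-SVP in the gas phase. Leaving out the dispersion correction yields a reaction energy of 6.4 kcal/mol in electronic energy between the minima at the two ends of the path at B3LYP/def2-SVP//B3LYP-D3(BJ)/def2-SVP in the gas phase. The next single point returns a reaction energy of 5.8 kcal/mol in electronic energy between the minima at the two ends of the path at M06-2X/def2-TZVP//B3LYP-D3(BJ)/def2-SVP in the gas phase. The remaining one comes to a reaction energy of 7.5 kcal/mol in electronic energy between the minima at the two ends of the path at ωB97M-V/def2-TZVP//B3LYP-D3(BJ)/def2-SVP in the gas phase.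

How much of the barrier depends on the level chosen for this one saddle point? Each level is set against that of the geometry, in the same order as above. To begin, in electronic energy in the gas phase, the change from B3LYP-D3(BJ)/def2-SVP to B3LYP/def2-SVP//B3LYP-D3(BJ)/def2-SVP moves the barrier, counted from the minimum at the reactant end of the path, by 0.3 kcal/mol, which counts as about the same. Next, in electronic energy in the gas phase, the change from B3LYP-D3(BJ)/def2-SVP to M06-2X/def2-TZVP//B3LYP-D3(BJ)/def2-SVP raises the barrier, counted from the minimum at the reactant end of the path, by 2.2 kcal/mol. Finally, in electronic energy in the gas phase, the change from B3LYP-D3(BJ)/def2-SVP to ωB97M-V/def2-TZVP//B3LYP-D3(BJ)/def2-SVP moves the barrier, counted from the minimum at the reactant end of the path, by 0.2 kcal/mol, which counts as about the same.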